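`C/[CH:1]=[CH:8]/[CH-:3][N+:5]#[C:2]c1ccncc1`

A methyl group sits on C1, and C1 is joined by a double bond to C8. C8 is bonded to C3, the carbon that carries the formal negative charge, and next to C3 stands N5, with the formal positive charge. N5 is joined by a triple bond to C2. C2 carries a pyridine ring, attached at the ring carbon across from the ring nitrogen. The chain therefore runs C1, C8, C3, N5, C2, with the methyl group at one end and the pyridine ring at the other. The reaction as drawn is `C/[CH:1]=[CH:8]/[CH-:3][N+:5]#[C:2]c1ccncc1>>C[C@H:1]1[CH:8]=[CH:3][N:5]=[C:2]1c1ccncc1`.

As drawn, from left to right, this step is a 1,5-electrocyclisation of a C-vinyl nitrile ylide.

The new bond is C2-C1, which joins the two ends of the chain. The new ring in the product has five members. C3-C8 rises to a double bond and C8-C1 drops to a single bond. C2-N5 is drawn as a triple bond on the left and as a double bond on the right. The methyl group stays on C1, which now also counts as a ring atom with its hydrogen, and the pyridine ring stays on C2. The drawing on the right carries neither of the two formal charges.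

The level is B3LYP-D3(BJ)/def2-SVP in the gas phase, the energies are given in electronic energy and a barrier is counted from the minimum at the reactant end of the path, unless something else is named. Bond orders are Wiberg bond orders in the IAO basis. The atoms to look at are C2 and C1. 25% into the stretch of the path in which the bonds change, the electronic energy at B3LYP-D3(BJ)/def2-SVP in the gas phase stands at 11.4 kcal/mol above the minimum at the reactant end of the path; C2-C1 is 2.54 Å long (bond order 0.23).

Where does the transition state lie? The transition state is reached at 33% of the stretch of the path in which the bonds change.

How high does that point stand? The climb comes out as a barrier of 11.8 kcal/mol at B3LYP-D3(BJ)/def2-SVP in the gas phase, in electronic energy, above the minimum at the reactant end of the path. Beside it stands a barrier of 8.8 kcal/mol at ωB97M-V/def2-TZVP//B3LYP-D3(BJ)/def2-SVP in the gas phase, in electronic energy, above the minimum at the reactant end of the path.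

How far has the forming bond come at the transition state? At the transition state the forming bond stands at 25% of its change in bond order; under 40% counts as early and over 60% as late, so it is early; the per cent of the stretch measures something else, the place on the way.

Where on the path does C2-C1 reach the middle of its change? C2-C1 is half changed at 51% of the stretch of the path in which the bonds change. Along the path the bonds change in one stage.

What has become of C2-C1 further on, and where does the energy stand there? 73% into the stretch of the path in which the bonds change, the electronic energy at B3LYP-D3(BJ)/def2-SVP in the gas phase stands at 2.2 kcal/mol below the minimum at the reactant end of the path; C2-C1 is 1.93 Å long (bond order 0.78). At 73% of that stretch the path is not yet at its end: the energy there lies 38.1 kcal/mol above the minimum at the product end of the path. The step as a whole has a reaction energy of -40.3 kcal/mol at B3LYP-D3(BJ)/def2-SVP in the gas phase, in electronic energy, between the minima at the two ends of the path. B3LYP-D3(BJ)/def2-SVP puts this step's reaction energy too high: on the same geometries ωB97M-V/def2-TZVP gives -49.9 kcal/mol.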